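In `CC[C@@H:2](C)[C:8](=O)[CH:9]=[N+:5]=[N-:1]>>CC[C@@H:2](C)[CH:9]=[C:8]=O.[N:5]#[N:1]`, C2-C9 forms, C2-C8 breaks and C9-N5 breaks. C2 passes from the carbonyl carbon C8 to the adjacent carbon C9, and N5 and N1 depart from C9 as one unit. The reactant is a ketone with two different groups on its carbonyl carbon C8. One is C2, a stereocentre bearing a hydrogen, a methyl group and an ethyl group. The other is C9, which bears one hydrogen and a diazo group whose inner nitrogen N5 carries the formal positive charge and whose terminal nitrogen N1 carries the formal negative charge. The products are a ketene and dinitrogen. In the ketene, C8-C9 rises to a double bond, C8 bears only C9 and the oxygen, and C9 bears C2 and its hydrogen. In the dinitrogen molecule, N5-N1 rises to a triple bond. This reaction's class has a card (a summary in numbers, counted over reactions of one class), which rests on 47 reactions of our own computing; each is, as drawn, a Wolff rearrangement; these reactions all start from a diazoketone whose carbonyl carbon is bound to a CH2 group or a saturated CH group. Measured from the minimum at the reactant end of the path, every barrier here is an electronic energy at ωB97M-V/def2-TZVP//B3LYP-D3(BJ)/def2-SVP in the gas phase. The card's barriers: median 33.9 kcal/mol; eight in ten from 32.7 kcal/mol to 37.0 kcal/mol. As an estimate for a member left out, the median of the others has a mean absolute error of 1.4 kcal/mol; for 81% of the members it lies within two kcal/mol. Estimated from the other members alone, this reaction's barrier is 33.9 kcal/mol. This reaction's own calculation finds a barrier of 33.8 kcal/mol. The range of eight in ten of the card's barriers has this one inside it. Estimate and calculation lie 0.1 kcal/mol apart, the estimate too high; on the mean the card errs by 1.4 kcal/mol, so this miss is the smaller. At the saddle point, in eight of ten of the card's reactions C2-C9 measures between 2.21 Å and 2.28 Å; the card's estimate is 2.24 Å, the calculated length 2.24 Å; in eight of ten of the card's reactions C2-C8 measures between 1.59 Å and 1.66 Å; the card's estimate is 1.61 Å, the calculated length 1.61 Å; in eight of ten of the card's reactions C9-N5 measures between 2.09 Å and 2.22 Å; the card's estimate is 2.16 Å, the calculated length 2.09 Å.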